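Question: for the step below, how high is the barrier, and what does that figure depend on?

The step as drawn is `CO[C:1]1=[N:6][C@H:7](C(=O)N(C)C)[CH2:3]1>>CO[C:1](/[N:6]=[CH:7]\C(=O)N(C)C)=[CH2:3]`. The reactant holds a four-membered ring of three carbons and one nitrogen. C1 carries the methoxy group and is double-bonded to N6. C7 carries the dimethylamide group and one hydrogen, and it is bonded to N6 and C3. C3 is a methylene group bonded to C1 and C7. In the product, `[CH2:3]=[C:1](/[N:6]=[CH:7]\C(=O)N(C)C)OC`, the ring is gone: C1 keeps the methoxy group, C7 keeps the dimethylamide group, and C3 stands as a terminal methylene group. Reading the two sides against each other, C3-C7 breaks. C3-C1 rises to a double bond, N6-C7 rises to a double bond, and C1-N6 drops to a single bond.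

As drawn, from left to right, this step is a four-electron ring opening of a 1-azetine.

Four questions are open. How high is the saddle point between these two structures? From where is that height counted? How does the figure move with the level of theory? How does it move with a continuum medium?

Energies are given in electronic energy at ωB97M-V/def2-TZVP//B3LYP-D3(BJ)/def2-SVP in the gas phase, unless something else is named, and a barrier is counted from the reactant at its lowest located minimum. For this ring opening, the calculation gives a barrier of 40.8 kcal/mol in electronic energy above the reactant at its lowest located minimum at ωB97M-V/def2-TZVP//B3LYP-D3(BJ)/def2-SVP in the gas phase.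

One molecule reacts, so the count involves no pair of partners. Taken from the other starting point, the saddle point carries a barrier of 40.8 kcal/mol in electronic energy above the minimum at the reactant end of the path at ωB97M-V/def2-TZVP//B3LYP-D3(BJ)/def2-SVP in the gas phase.

Next comes the level of theory. With the saddle point and the minima on both sides kept as optimised at B3LYP-D3(BJ)/def2-SVP, the barrier in electronic energy above the reactant at its lowest located minimum in the gas phase comes to 36.5 kcal/mol at B3LYP-D3(BJ)/def2-SVP, 36.8 kcal/mol at B3LYP-D3(BJ)/6-31G(d), 42.6 kcal/mol at ωB97X-D/def2-SVP, 42.1 kcal/mol at ωB97X-D/def2-TZVP and 40.8 kcal/mol at ωB97M-V/def2-TZVP. Each shift is taken against the level of the geometry itself. To begin with, going from B3LYP-D3(BJ)/def2-SVP to B3LYP-D3(BJ)/6-31G(d)//B3LYP-D3(BJ)/def2-SVP, in electronic energy in the gas phase, moves the barrier, counted from the reactant at its lowest located minimum, by 0.3 kcal/mol, which counts as about the same. Then going from B3LYP-D3(BJ)/def2-SVP to ωB97X-D/def2-SVP//B3LYP-D3(BJ)/def2-SVP, in electronic energy in the gas phase, raises the barrier, counted from the reactant at its lowest located minimum, by 6.1 kcal/mol, and going from B3LYP-D3(BJ)/def2-SVP to ωB97X-D/def2-TZVP//B3LYP-D3(BJ)/def2-SVP, in electronic energy in the gas phase, raises the barrier, counted from the reactant at its lowest located minimum, by 5.6 kcal/mol.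

The media come at the end, with two continuum models for each of two solvents. Going from the gas phase to a conductor-like polarizable continuum model of acetonitrile at B3LYP-D3(BJ)/def2-SVP, in electronic energy, moves the barrier, counted from the reactant at its lowest located minimum, by 0.8 kcal/mol, which counts as about the same, and going from the gas phase to the SMD (solvation model based on density) continuum model of acetonitrile at B3LYP-D3(BJ)/def2-SVP, in electronic energy, moves the barrier, counted from the reactant at its lowest located minimum, by 0.0 kcal/mol, which counts as about the same. For the second solvent, going from the gas phase to a conductor-like polarizable continuum model of toluene at B3LYP-D3(BJ)/def2-SVP, in electronic energy, moves the barrier, counted from the reactant at its lowest located minimum, by 0.4 kcal/mol, which counts as about the same, and going from the gas phase to the SMD (solvation model based on density) continuum model of toluene at B3LYP-D3(BJ)/def2-SVP, in electronic energy, moves the barrier, counted from the reactant at its lowest located minimum, by 0.6 kcal/mol, which counts as about the same.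

Where does the step lead? The step has a 12.9 kcal/mol reaction energy in electronic energy between the minima at the two ends of the path at ωB97M-V/def2-TZVP//B3LYP-D3(BJ)/def2-SVP in the gas phase. The calculation also has an 8.2 kcal/mol reaction energy in electronic energy between the minima at the two ends of the path at B3LYP-D3(BJ)/def2-SVP in the gas phase.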